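In `CO[C:2](=[CH2:4])[CH:3](C)[C:5](=O)[NH2:8]` the carbon C3 carries a methyl group, the primary amide carbon C5 and the enol ether carbon C2. C2 bears a methoxy group and is doubly bonded to the methylene end C4. The amide nitrogen N8 carries the hydrogen H8. The products are the enol ether `C/C=C(/C)OC` and `N=C=O`.

Which bonds must change? C4-H8 forms, while N8-H8 breaks and C3-C5 breaks. C2-C4 drops to a single bond, C3-C2 rises to a double bond, and C5-N8 rises to a double bond. The reacting atoms H8, N8, C5, C3, C2 and C4 make up a ring of six atoms at the transition state.

What would one expect from the structures alone? The forecaster reasoned that the hydrogen could not rest on C4 unless C3-C5 weakened, and that C3-C5 could not break at a reasonable cost unless the hydrogen was delivered. It therefore expected a single passage with no intermediate. The forecaster thought that the methoxy group on C2 would enrich C4 and make it a good acceptor for the hydrogen, so the hydrogen transfer should run ahead of the carbon-carbon cleavage. The forecaster judged the amide nitrogen a poor hydrogen donor and the cleavage of the bond to the carbonyl carbon costly, so the barrier should be high. It expected the enol ether and the cumulated product to ease the barrier somewhat. The forecaster assumed that the products would lie above the reactant in energy, so the transition state should sit past the midpoint of the path.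

Two conventions come before the path itself. On the energies, what follows is electronic energy at B3LYP-D3(BJ)/def2-SVP in the gas phase wherever nothing else is named, with each barrier counted from the minimum at the reactant end of the path. On the bonds, by bond order is meant the Wiberg bond order in the IAO basis, by charge the IAO charge.

Where do the atoms stand at the top of the path? The thing to look at there is H8 between N8 and C4, and beside it the bond from C3 to the carbonyl carbon: 35% into the stretch of the path in which the bonds change, the electronic energy at B3LYP-D3(BJ)/def2-SVP in the gas phase stands at 42.8 kcal/mol above the minimum at the reactant end of the path; C4-H8 is 1.20 Å long (bond order 0.65), N8-H8 is 1.63 Å long (0.22), C3-C5 is 1.77 Å long (0.64).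

How high is that top? For the climb the calculation gives a 42.8 kcal/mol barrier in electronic energy above the minimum at the reactant end of the path at B3LYP-D3(BJ)/def2-SVP in the gas phase. On the same geometries the second method yields a 47.5 kcal/mol barrier in electronic energy above the minimum at the reactant end of the path at ωB97M-V/def2-TZVP//B3LYP-D3(BJ)/def2-SVP in the gas phase. Regarding the height, the blind forecast of 40.0 kcal/mol for the barrier in electronic energy above the minimum at the reactant end of the path at B3LYP-D3(BJ)/def2-SVP in the gas phase was 2.8 kcal/mol too low.

Where on the path does the transition state lie? The blind forecast that the transition state would be late does not hold: judged by how far the bond changes have come, the transition state is central.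

What is there to look at beyond the top? The hydrogen has passed to C4, and the question is where the two fragments stand relative to each other: 77% into the stretch of the path in which the bonds change, the electronic energy at B3LYP-D3(BJ)/def2-SVP in the gas phase stands at 35.7 kcal/mol above the minimum at the reactant end of the path; C4-H8 is 1.11 Å long (bond order 0.88), N8-H8 is 2.06 Å long (0.04), C3-C5 is 2.20 Å long (0.21).

Do the two bonds to the hydrogen change one after the other? In the calculation, along the path N8-H8 and C4-H8 change together.

And the carbon-carbon bond relative to the hydrogen transfer? Concerning the sequence, the blind forecast that C4-H8 would change before C3-C5 along the path holds: along the path C3-C5 lags behind C4-H8.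

Does any resting place interrupt the passage? On the shape of the path, the forecast that the path would run in one stage holds: the path runs in one stage.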